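Notes on the loss of sulfur dioxide from this ring. Start with the drawing: `C[C@:1]1(c2cc(F)cc(F)c2)[CH:7]=[CH:8][CH2:3][S:2]1(=O)=O`. The ring has five atoms, in the order S2, C1, C7, C8, C3, and back to S2. S2 carries two oxygens and is bonded to both C1 and C3. C1 is a quaternary stereocentre that holds a methyl group and an aryl ring attached directly, a phenyl ring with two fluorines, both meta to the point of attachment. C3 is a plain methylene with two hydrogens and no group at all. C7 and C8 carry one hydrogen each and share the drawn double bond. So sulfur sits between two very unlike carbons.

What has to happen is fixed by the drawing. C1-S2 breaks and C3-S2 breaks. C1-C7 rises to a double bond, C8-C3 rises to a double bond, and C7-C8 drops to a single bond. Sulfur leaves with its two oxygens as `O=S=O`. The four carbons stay behind as a diene: C1 keeps its methyl and aryl groups at one end, C3 becomes a methylene end, and C7 and C8 are the inner carbons.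

Same start, same list of bonds, two names: the E-alkene path and the Z-alkene path. What differs is the arrangement about the double bond between C1 and C7. The E-alkene path gives `C=C/C=C(\C)c1cc(F)cc(F)c1`, and the Z-alkene path gives `C=C/C=C(/C)c1cc(F)cc(F)c1`.

From the structures one would expect C1 and C3 to turn outward from the ring as the two carbon-sulfur bonds go. The forecaster reasoned that one group on C1 would have to swing inward toward the inner hydrogen on C3, while the other would swing to the open outside. The forecaster assumed that the E-alkene path would put the aryl group outside and the methyl group inside, and that the Z-alkene path would do the reverse. It argued that a flat aryl ring in the inner spot would cost more than a methyl group, since the ring would have to press against that hydrogen or twist out of conjugation. The methyl group should be the cheaper tenant of that spot, since it would have no conjugation to give up. The forecaster reasoned that the product side would point the same way, with the aryl-outside diene staying flat and conjugated and the aryl-inside diene twisted. The forecaster judged that the fluorines would be too remote to change the ordering. The forecaster expected that the E-alkene path would have the lower barrier.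

Unless something else is named, an energy here is an electronic energy at ωB97M-V/def2-TZVP on geometries from B3LYP-D3(BJ)/def2-SVP in the gas phase, and a barrier is counted from the reactant at its lowest located minimum. Concerning the two barriers, the blind forecast that the E-alkene path would have the lower barrier does not hold: the barrier in electronic energy above the reactant at its lowest located minimum at ωB97M-V/def2-TZVP//B3LYP-D3(BJ)/def2-SVP in the gas phase on the Z-alkene path, 32.4 kcal/mol, and that on the E-alkene path, 32.4 kcal/mol, are about the same.

As a gap between the two paths, the barrier in electronic energy above the reactant at its lowest located minimum at ωB97M-V/def2-TZVP//B3LYP-D3(BJ)/def2-SVP in the gas phase of the E-alkene path and that of the Z-alkene path lie 0.0 kcal/mol apart, which counts as about the same. The Z-alkene path and the E-alkene path lie too close to name a winner.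

Next question: what do the two transition states look like from the side of the bonds? By bond order is meant the Wiberg bond order in the IAO basis, at B3LYP-D3(BJ)/def2-SVP. On where each one sits along its path, the transition state is central in both paths. For the two carbon-sulfur bonds at these saddle points, the two paths are about the same in the mean share of their change in bond order that the two breaking bonds have made, the share of its change in bond order that C1-S2 has made, the share of its change in bond order that C3-S2 has made and the synchronicity, all at the transition state.

That leaves the product side of each path, the separated diene and sulfur dioxide. The reaction energy in electronic energy between the separate, relaxed molecules of the two sides at ωB97M-V/def2-TZVP//B3LYP-D3(BJ)/def2-SVP in the gas phase on the Z-alkene path, 13.7 kcal/mol, and that on the E-alkene path, 13.6 kcal/mol, are about the same.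

Last check on the same two transition states. The E-alkene path has an 18.0 kcal/mol barrier in electronic energy above the reactant at its lowest located minimum at B3LYP-D3(BJ)/def2-SVP in the gas phase on the E-alkene path. The Z-alkene path has an 18.4 kcal/mol barrier in electronic energy above the reactant at its lowest located minimum at B3LYP-D3(BJ)/def2-SVP in the gas phase on the Z-alkene path. Set side by side, the barrier in electronic energy above the reactant at its lowest located minimum at B3LYP-D3(BJ)/def2-SVP in the gas phase on the Z-alkene path, 18.4 kcal/mol, and that on the E-alkene path, 18.0 kcal/mol, are about the same.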